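Student: For `[N-:6]=[N+:9]=[O:4].C/[CH:7]=[CH:1]\OC(F)(F)F>>C[C@@H:7]1[N:6]=[N:9][O:4][C@@H:1]1OC(F)(F)F`, how high is the barrier, and how much does that number depend on the level of theory?

Tutor: Start with the bonds. Two new bonds have to be made, O4-C1 and N6-C7. Nothing leaves: every atom of both reactants stands in the product. In exchange, C1-C7 drops to a single bond, and O4-N9 drops to a single bond as well. Now look at the ends of the three-atom chain O4, N9, N6. O4 joins C1, the carbon that bears the trifluoromethoxy group, and N6 joins C7, the carbon that bears the methyl group. In the product, C1, C7, N6, N9 and O4 make up a ring of five atoms.

As drawn, from left to right, this step is a 1,3-dipolar cycloaddition of nitrous oxide to an alkene.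

Between reactants and product stands a saddle point, where the reacting atoms form a ring of five atoms. The saddle point and the minima on both sides were optimised at B3LYP-D3(BJ)/def2-SVP in the gas phase, and each other level here is a single-point calculation on those structures. Two questions are open. What does each change of level do to the barrier? And how high is the barrier at each level?

Here the level is B3LYP-D3(BJ)/def2-SVP in the gas phase, energies are told in electronic energy and a barrier is measured from the separated molecules, save where something else is named.

Take the shifts next. Start with the level that changes the basis set alone. There, in electronic energy in the gas phase, the change from B3LYP-D3(BJ)/def2-SVP to B3LYP-D3(BJ)/def2-TZVP//B3LYP-D3(BJ)/def2-SVP raises the barrier, counted from the separated molecules, by 3.5 kcal/mol. Then keep that basis set and change the functional. Here, in electronic energy in the gas phase, the change from B3LYP-D3(BJ)/def2-SVP to M06-2X/def2-TZVP//B3LYP-D3(BJ)/def2-SVP raises the barrier, counted from the separated molecules, by 8.5 kcal/mol. The last level has another functional and another basis set. For this one, in electronic energy in the gas phase, the change from B3LYP-D3(BJ)/def2-SVP to ωB97X-D/6-311+G(d,p)//B3LYP-D3(BJ)/def2-SVP raises the barrier, counted from the separated molecules, by 5.6 kcal/mol.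

Now the barriers themselves, in the same order. Starting from the geometry's own level, the calculation gives a 24.8 kcal/mol barrier at B3LYP-D3(BJ)/def2-SVP in the gas phase, in electronic energy, above the separated molecules. With the basis set changed, the step has a 28.3 kcal/mol barrier at B3LYP-D3(BJ)/def2-TZVP//B3LYP-D3(BJ)/def2-SVP in the gas phase, in electronic energy, above the separated molecules. The change of functional on that basis set brings a 33.3 kcal/mol barrier at M06-2X/def2-TZVP//B3LYP-D3(BJ)/def2-SVP in the gas phase, in electronic energy, above the separated molecules. The last level yields a 30.4 kcal/mol barrier at ωB97X-D/6-311+G(d,p)//B3LYP-D3(BJ)/def2-SVP in the gas phase, in electronic energy, above the separated molecules.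

What about the energy of the whole step, in the same order of levels? The geometry's own level gives a -10.7 kcal/mol reaction energy at B3LYP-D3(BJ)/def2-SVP in the gas phase, in electronic energy, between the separate, relaxed molecules of the two sides. The level with the changed basis set gives a -7.2 kcal/mol reaction energy at B3LYP-D3(BJ)/def2-TZVP//B3LYP-D3(BJ)/def2-SVP in the gas phase, in electronic energy, between the separate, relaxed molecules of the two sides. The change of functional brings a -13.5 kcal/mol reaction energy at M06-2X/def2-TZVP//B3LYP-D3(BJ)/def2-SVP in the gas phase, in electronic energy, between the separate, relaxed molecules of the two sides. The last level yields a -13.9 kcal/mol reaction energy at ωB97X-D/6-311+G(d,p)//B3LYP-D3(BJ)/def2-SVP in the gas phase, in electronic energy, between the separate, relaxed molecules of the two sides.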